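Student: For `c1ccc([C:6]2=[CH:7][C:2](=[O:8])[C:3](=[O:1])[N:4]2c2ccncc2)cc1>>c1ccc(/[C:6]([CH:7]=[C:2]=[O:8])=[N:4]\c2ccncc2)cc1.[C-:3]#[O+:1]`, how high is the barrier, and what does the transition state look like?

Tutor: The forecaster's first thought on seeing these structures was that both ring bonds to C3 would break in a single concerted event, with C3 and O1 leaving as one unit. Let us read the drawing with the same care. The five-membered ring holds N4, C3, C2, C7 and C6. C3 carries O1 and C2 carries O8, so two carbonyl groups stand side by side. C6 bears the phenyl group, and N4 bears the pyridyl group. On the right of the arrow, C3 and O1 have left as carbon monoxide, and C2 keeps O8. N4-C3 and C3-C2 break, N4-C6 rises to a double bond, C7-C6 drops to a single bond, C2-C7 rises to a double bond, and C3-O1 rises to a triple bond. The step drawn here, read from left to right, is a loss of carbon monoxide from a pyrrole-2,3-dione to an imidoylketene.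

Now follow the forecast a little further. The forecaster reasoned that the two breaking bonds would be unequal. It thought C3-C2 would be weak because two bonded carbonyl carbons should repel and because cleavage there should unveil the ketene. The forecaster expected N4-C3 to be stiffer because the nitrogen lone pair should bind it as in an amide. The forecaster concluded that C3-C2 should be stretched further than N4-C3 at the transition state. It pictured the leaving carbon monoxide still tethered mainly through nitrogen. The forecaster reasoned that the step would cost energy overall because a ring would be lost even as a stable triple bond formed. It concluded that the transition state should be central, with bond cleavage substantial but incomplete. Then the forecaster judged the height of the barrier from the forcing heat it thought this ring would need.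

We can now go through the calculation one item at a time, beginning with the lengths of the two breaking bonds. The intact ring has an N4-C3 distance of 1.41 Å at the reactant end of the path and a C3-C2 distance of 1.56 Å. Next comes an N4-C3 distance of 2.12 Å at the transition state. The forecast of 1.75 Å for N4-C3 was 0.37 Å too short. For the other breaking bond, the structure shows a C3-C2 distance of 2.22 Å. The forecast of 2.10 Å for C3-C2 was 0.12 Å too short, which counts as a hit.

What motion carries the molecule over the top? This structure has a single imaginary frequency of 203i cm-1. N4-C3 makes up 34% of the stretching of the two breaking bonds in the imaginary mode, and C3-C2 makes up 66% of the stretching of the two breaking bonds in the imaginary mode.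

A word on terms comes before we look at the bonds themselves: by bond order is meant the Wiberg bond order in the IAO basis, by charge the IAO charge, at B3LYP-D3(BJ)/def2-SVP. Now, how far have the bonds come? The bond order of N4-C3 at the transition state, 0.28, and that of C3-C2, 0.27, are about the same. On the imine side, the structure shows a bond order of 1.59 for N4-C6 at the transition state and a bond order of 1.18 for C7-C6. On the ketene side, it shows a bond order of 1.48 for C2-C7 and a bond order of 1.99 for O8-C2. The leaving unit has a bond order of 2.35 for C3-O1. N4-C3 stands at 75% of its change in bond order, and C3-C2 stands at 69% of its change in bond order. By this measure, the forecast that C3-C2 would be stretched further than N4-C3 does not hold. The two breaking bonds have made 72% of their change in bond order on average. The blind forecast that the transition state would be central does not hold: the saddle point is late.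

That leaves the height you asked about, and for it we need the terms of the energies. Barriers are counted from the minimum at the reactant end of the path; unless something else is named they are given in electronic energy, in the gas phase, at ωB97M-V/def2-TZVP//B3LYP-D3(BJ)/def2-SVP. Between the two ends of the path, the calculation has a reaction energy in electronic energy between the minima at the two ends of the path at ωB97M-V/def2-TZVP//B3LYP-D3(BJ)/def2-SVP in the gas phase that comes to 23.4 kcal/mol. And the saddle point itself? The barrier in electronic energy above the minimum at the reactant end of the path in the gas phase, always with the saddle point and the minima on both sides as optimised at B3LYP-D3(BJ)/def2-SVP, comes to 40.1 kcal/mol at B3LYP-D3(BJ)/def2-SVP, 38.0 kcal/mol at B3LYP/6-31G(d), 41.9 kcal/mol at ωB97X-D/6-311+G(d,p), 41.6 kcal/mol at ωB97X-D/def2-TZVP and 39.2 kcal/mol at ωB97M-V/def2-TZVP. The blind forecast of 35.0 kcal/mol for the barrier in electronic energy above the minimum at the reactant end of the path at ωB97M-V/def2-TZVP//B3LYP-D3(BJ)/def2-SVP in the gas phase was 4.2 kcal/mol too low.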